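What could the forecaster see, and what not? It had the two drawn structures, the list of bonds that change, and the level and medium of the calculation. It had no energy, no length and no bond order. The reactant is `C=NN(N)C(=C)CC` and the product is `C=[C-][N+](=[NH2+])N([CH2-])CC`; with labels on the reacting atoms the step reads `C=[C:2](N(N)[N:6]=[CH2:5])[CH2:8]C>>C=[C-:2][N+](=[NH2+])[N:6]([CH2-:5])[CH2:8]C`.

What do the drawings alone say? C8 is the methylene carbon of the ethyl group, and in the reactant it sits on the vinylic carbon C2. In the product it sits on N6, the nitrogen that carries the terminal methylene C5. The C8-N6 bond forms and the C8-C2 bond breaks. C2 and N6 are both joined to the central nitrogen, so the reacting atoms close a ring of four atoms at the transition state. The product is drawn with four formal charges: negative on C2 and on C5, positive on the central nitrogen and on the amino nitrogen.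

How high did the forecaster think the climb would be? The forecaster reasoned that a saturated migrating carbon could not bind both ends well at once in a ring of four. It thought that C8 had no neighbour to support it, and that the electrons of the double bond at N6 would have to be pushed onto C5. The forecaster judged the help from the vinyl group and from the amino group to be minor against the cost of breaking a carbon-carbon bond. A very high barrier was therefore expected.

Where on the path did it place the saddle point? The forecaster reasoned that a product with so much separated charge should lie high above the reactant, so that the transition state should look like the product. The breaking bond was expected to be clearly stretched, and the forming bond was expected to be already fairly short.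

What does the geometry show? The calculation gives C8-N6 at 2.00 Å and C8-C2 at 2.42 Å at the transition state, with a single imaginary frequency of 476i cm-1. For reference, the calculation puts C8-C2 at 1.51 Å at the reactant end of the path and C8-N6 at 1.48 Å at the product end of the path.

How far have the two bonds changed at that point? On the terms used, charges are IAO charges and bond orders are Wiberg bond orders in the IAO basis, at B3LYP-D3(BJ)/def2-SVP. The calculation gives a C8-N6 bond order of 0.42 at the transition state and a C8-C2 bond order of 0.39. In terms of progress, C8-N6 has covered 45% of the way to its product bond order, and C8-C2 has covered 64% of the way to its product bond order. Over both bonds, the two forming and breaking bonds have made 54% of their change in bond order on average. As for the shape of the path, the path runs in one stage.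

What does the step cost? On the convention, energies are given in electronic energy at ωB97M-V/def2-TZVP//B3LYP-D3(BJ)/def2-SVP in the gas phase, unless something else is named, and a barrier is counted from the minimum at the reactant end of the path. The calculation gives a barrier of 109.7 kcal/mol in electronic energy above the minimum at the reactant end of the path at ωB97M-V/def2-TZVP//B3LYP-D3(BJ)/def2-SVP in the gas phase. For the whole step it gives a reaction energy of 80.1 kcal/mol in electronic energy between the minima at the two ends of the path at ωB97M-V/def2-TZVP//B3LYP-D3(BJ)/def2-SVP in the gas phase.

What became of each item of the forecast? On the barrier: the blind forecast of 70.0 kcal/mol for the barrier in electronic energy above the minimum at the reactant end of the path at ωB97M-V/def2-TZVP//B3LYP-D3(BJ)/def2-SVP in the gas phase came out 39.7 kcal/mol too low. On the position of the saddle point: the blind forecast that the transition state would be late does not hold: this is a central transition state. On the forming bond: the blind forecast of 2.05 Å for C8-N6 at the transition state came out 0.05 Å too long, which counts as a hit. On the breaking bond: the forecast of 2.20 Å for C8-C2 came out 0.22 Å too short.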